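Let us begin at the reactant end of the path, before any bond has started to change. The reaction as drawn, with labels on the reacting atoms, is `C[Si](C)(C)[C@@:8]1(C)[CH:4]=[CH:2][CH2:6]1>>C[Si](C)(C)/[C:8](C)=[CH:4]\[CH:2]=[CH2:6]`. The step drawn here, read from left to right, is an electrocyclic ring opening of a cyclobutene.

What do you have on the left? You have a four-membered ring made of four carbons: C8, C4, C2 and C6 in that order, with C6 joined back to C8. Where is the double bond of the ring? It is C4-C2, and the other three ring bonds are drawn single. C4 and C2 each carry one hydrogen, and C6 is a methylene carbon with two hydrogens.

And C8? This is the atom to look at closely, because it carries no hydrogen at all. It bears a methyl group and a trimethylsilyl group, the silicon bonded directly to C8. Its other two bonds are the ring bonds to C4 and C6. C8 is the one stereocentre of the reactant, and it is drawn with a defined configuration.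

Now look at the right. The same four carbons form an open chain, C8, C4, C2, C6, and the ring is gone. Which bonds have to change to get you there? The ring bond C8-C6 breaks, and no new bond forms between atoms that were apart. C8-C4 rises to a double bond. C2-C6 also rises to a double bond. C4-C2 drops to a single bond. So one ring bond is lost and the other three change their order.

What molecule is that? It is a diene, two carbon-carbon double bonds joined by the single bond C4-C2. C6 is now a terminal methylene carbon. C8 keeps its methyl group and its trimethylsilyl group, and it is a stereocentre no longer, since it is now a double-bond carbon. The product is drawn with a defined geometry at the C8-C4 double bond: the trimethylsilyl group stands cis to C2 and the methyl group trans to it.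

How far has the breaking bond come at the saddle point, and where does that place this step among its like?

Energies are electronic, at B3LYP-D3(BJ)/def2-SVP in the gas phase, counted from the minimum at the reactant end of the path; how far a bond has come means the share made of its change in Wiberg bond order between the path's two ends. The step has a barrier of 29.0 kcal/mol and a reaction energy of -8.7 kcal/mol. At the saddle point C8-C6 measures 2.20 Å (bond order 0.56). The 210 steps of its class, computed alike, have a median of 45% for how far the breaking bond has come at the saddle point, and eight of ten lie between 41% and 49%; here it is 45%: this step lies inside that span. Cut in two at their median reaction energy, -9.5 kcal/mol, these steps part so: the more downhill half has its saddle points at a median of 46%, the other half at 43%: 3 points apart, the more downhill half the further along, but step by step no tie bears it out (a correlation of +0.08 between reaction energy and progress): in this class the two halves do not part clearly; this step is of the less downhill half. Three classes computed alike, in the order of their median reaction energies, each with that median and with the median of how far the bonds have come at its saddle points: 123 steps of the kind a 1,3-dipolar cycloaddition of an azomethine ylide to an alkyne: -67.2 kcal/mol, 21%; 54 steps of the kind a ring closure of an alpha-diazoimine to a 1,2,3-triazole: -22.4 kcal/mol, 20%; this step's own class, 210 steps: -9.5 kcal/mol, 45%. Within 4 points of the median of this step's class: there lie eight of ten or more of its steps, and so much a next step of the class has to allow for.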